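`O=C1CC/[N+:7](=[CH:1]\C2CC2)[N-:4]1.C[N:8]=[CH2:9]`

Start with the drawing. C1 carries a cyclopropyl group and one hydrogen, and a double bond joins it to N7. N7 bears the formal plus charge. N4 is bonded to N7, bears the formal minus charge and carries the carbonyl carbon. Two methylene groups link that carbonyl carbon back to N7. The dipole's ring has five atoms as drawn. The partner is an imine: N8 carries a methyl group, C9 is a methylene end, and a double bond joins them. I write the whole thing down: `O=C1CC/[N+:7](=[CH:1]\C2CC2)[N-:4]1.C[N:8]=[CH2:9]>>C[N:8]1[C@@H:1](C2CC2)[N:7]2CCC(=O)[N:4]2[CH2:9]1`.

As drawn, from left to right, this step is a 1,3-dipolar cycloaddition of an azomethine imine to an imine.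

Now I commit to what must change. C1-N8 forms. N4-C9 forms. C1-N7 drops to a single bond. N8-C9 drops to a single bond. C1 keeps its cyclopropyl group. N8 keeps its methyl group and ends up joined to C1 and C9. The product as drawn has two five-membered rings sharing one nitrogen-nitrogen bond. The transition state on this path is endo: the methyl group on N8 points to the side of N7, the dipole's middle atom.

Before any number I fix the terms. Energies are given in electronic energy at B3LYP-D3(BJ)/def2-SVP in the gas phase and a barrier is counted from the complex of the two partners, unless something else is named. The bond orders are of Wiberg's kind, in the IAO basis.

My eye goes to C1 with N8, then to N4 with C9. What distances and bond orders do these two pairs have at the low end of the stretch? The point at 2% of the stretch of the path in which the bonds change has an electronic energy at B3LYP-D3(BJ)/def2-SVP in the gas phase of 3.1 kcal/mol above the complex of the two partners, with 2.58 Å for C1-N8 (bond order 0.07), 2.52 Å for N4-C9 (0.09).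

Next I want the height. How high is the barrier? The step has a barrier that comes to 11.5 kcal/mol above the complex of the two partners, in electronic energy at B3LYP-D3(BJ)/def2-SVP in the gas phase. The same saddle point has a barrier that comes to 12.7 kcal/mol above the complex of the two partners, in electronic energy at ωB97M-V/def2-TZVP//B3LYP-D3(BJ)/def2-SVP in the gas phase.

Where does the transition state lie? The transition state is reached at 50% of the stretch of the path in which the bonds change. How far have the bond changes come there? Judged by how far the bond changes have come at the transition state, 39% on average (under 40% early, over 60% late), the transition state is early; the per cent of the stretch says where it lies on the way, which is another measure. The path runs in one stage.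

I read C1-N8 and N4-C9 at that point. The point at 50% of the stretch of the path in which the bonds change has an electronic energy at B3LYP-D3(BJ)/def2-SVP in the gas phase of 11.5 kcal/mol above the complex of the two partners, with 1.97 Å for C1-N8 (bond order 0.44), 2.13 Å for N4-C9 (0.35). At 50% of that stretch the path is not yet at its end: the energy there lies 32.3 kcal/mol above the minimum at the product end of the path. The whole step has a reaction energy of -20.8 kcal/mol between the minima at the two ends of the path, in electronic energy at B3LYP-D3(BJ)/def2-SVP in the gas phase.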